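`[Cl:6][C:7][Cl:2].CC(C)(C(F)(F)F)[C:8]#[CH:9]>>CC(C)(C(F)(F)F)[C:8]1=[CH:9][C:7]1([Cl:6])[Cl:2]`

`[Cl:6][C:7][Cl:2].COc1ccccc1C(C)(C)[C:8]#[CH:9]>>COc1ccccc1C(C)(C)[C:8]1=[CH:9][C:7]1([Cl:6])[Cl:2]`

Taken from left to right as drawn, the one reaction is an addition of a singlet carbene to an alkyne (a cyclopropene forms) and so is the other.

The single change between the two structures is one group: a trifluoromethyl group in the trifluoromethyl member, a 2-methoxyphenyl group in the 2-methoxyphenyl member. On the left-hand side of each reaction stand two separate molecules. One is the carbene, whose carbon C7 carries the two chlorine atoms Cl6 and Cl2. The other is a terminal alkyne with the triple bond C8-C9: C9 bears a hydrogen atom, and C8 is bonded to a quaternary carbon that also carries two methyl groups. The right-hand side of each reaction is one molecule that contains a three-membered ring. The atoms of that ring are C7, C8 and C9. The right-hand side has two bonds that the left-hand side does not have, C7-C9 and C7-C8, in both members alike. As drawn, no connection between two atoms is gone; the triple bond C8-C9 of the left-hand side is a double bond on the right-hand side. The changed group stands on neither C8 nor C9. It is attached to the quaternary carbon, with one carbon atom between the group and C8, on the left-hand side and on the right-hand side. In the 2-methoxyphenyl member, a ring carbon is bonded to the quaternary carbon, and the methoxy group sits on the neighbouring ring carbon.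

Neither kind of energy has structures of its own: structures and harmonic frequencies are those of B3LYP-D3(BJ)/def2-SVP; a reaction energy is, for both members, the difference between the separate, relaxed molecules of the two sides, left-hand side subtracted from right-hand side; lower means more negative or less positive, and a lower member is named only where the two differ by more than 1.0 kcal/mol; the four reaction energies are computed at B3LYP-D3(BJ)/def2-SVP for the gas phase; in the free energies the temperature is 298.15 K and each molecule is an ideal gas at 1 atm; two molecules end as one in both reactions: translation and rotation are given up for vibration, a loss of entropy that the free energy counts and the electronic energy does not.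

In electronic energy the reaction energy of the trifluoromethyl member is -74.4 kcal/mol and that of the 2-methoxyphenyl member -77.0 kcal/mol; the 2-methoxyphenyl member's reaction energy is the lower of the two, by 2.6 kcal/mol.

The reaction energies in free energy are -59.0 kcal/mol (the trifluoromethyl member) and -60.5 kcal/mol (the 2-methoxyphenyl member): the 2-methoxyphenyl member is lower in reaction energy by 1.5 kcal/mol.

The difference, the 2-methoxyphenyl member's reaction energy less the trifluoromethyl member's, is itself a reaction energy: that of a formal exchange, the 2-methoxyphenyl member's reaction run forwards and the trifluoromethyl member's run backwards.

On going from electronic energy to free energy the reaction energy of the trifluoromethyl member shifts by +15.4 kcal/mol, the one of the 2-methoxyphenyl member by +16.5 kcal/mol; the difference between the two changes by 1.1 kcal/mol, from -2.6 kcal/mol to -1.5 kcal/mol.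

For this class the count runs over 177 pairs, which draw on 135 reactions: by size, reaction energies shift by 15.8 kcal/mol in the median and differences change by 0.5 kcal/mol; eight in ten differences change by no more than 1.0 kcal/mol; for the 79 pairs that can be ranked in electronic energy, the ranking in free energy is the same in 53, reversed in none and too close to call in 26; that count includes this pair.

If a further pair from the class is to be judged, carry the difference in electronic energy over unchanged; eight times out of ten the difference in free energy lies within 1.0 kcal/mol of that; in 53 of the 79 ranked pairs the lower member stays the same; the 0.5 kcal/mol of a difference compares with 15.8 kcal/mol for a reaction energy on its own: at least double; agreement between the two settings is counted; the accuracy of the harmonic treatment is a separate matter.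

Held against that rule, this pair's difference changes by 1.1 kcal/mol, outside the rule's 1.0 kcal/mol; the ranking is the same both times: the 2-methoxyphenyl member lies lower in electronic energy and in free energy.

How often such an estimate holds was counted on some computed cases of the class; for further cases it may hold less often.

B3LYP-D3(BJ)/def2-SVP puts the electronic reaction energies too low: on the same geometries ωB97M-V/def2-TZVP gives -68.4 kcal/mol for the trifluoromethyl member and -70.4 kcal/mol for the 2-methoxyphenyl member.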